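`CC[C:9](=[CH2:4])[CH2:8][O:1][C:5](N(C)C)=[S:7]`

Let us start with what sits where. C5 carries a dimethylamino group, a double bond to S7 and a single bond to O1. O1 leads to the methylene carbon C8, and C8 is joined to C9. C9 bears an ethyl group and a double bond to the methylene end C4.

Here is the step as drawn: `CC[C:9](=[CH2:4])[CH2:8][O:1][C:5](N(C)C)=[S:7]>>CC[C:9]([CH2:4][S:7][C:5](N(C)C)=[O:1])=[CH2:8]`

The step drawn here, read from left to right, is a concerted [3,3] rearrangement of an O-allylic thiono compound to the S-allylic thiolo compound.

We can read the changes from the drawing. S7-C4 forms and O1-C8 breaks in the same step. C5-O1 rises to a double bond, while S7-C5 drops to a single bond. C8-C9 rises to a double bond, and C9-C4 drops to a single bond. At the saddle point these six atoms form a ring with a chair shape.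

What would someone expect from the structures alone? The forecaster reasoned that a carbon-sulfur double bond was weak and a carbon-oxygen double bond strong. The forecaster judged that the exchanged single bonds would differ less in the opposite direction. The forecaster argued that alkene substitution would contribute essentially nothing. The forecaster concluded that the step would release energy.

For the climb, the forecaster reasoned that heteroatoms at both ends would make the shift looser and more polarized than an all-carbon one. The forecaster thought that the amino donor would help stabilize the partially broken carbon-oxygen bond. The forecaster assumed that the open methylene end C4 would favor the new bond to sulfur. A barrier lowered by the donor was expected.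

Now we need a convention: unless something else is named, an energy here is an electronic energy at ωB97M-V/def2-TZVP on geometries from B3LYP-D3(BJ)/def2-SVP in the gas phase, and a barrier is counted from the reactant at its lowest located minimum. The calculation puts the climb at a barrier in electronic energy above the reactant at its lowest located minimum at ωB97M-V/def2-TZVP//B3LYP-D3(BJ)/def2-SVP in the gas phase that comes to 33.3 kcal/mol. The blind forecast of 27.0 kcal/mol for the barrier in electronic energy above the reactant at its lowest located minimum at ωB97M-V/def2-TZVP//B3LYP-D3(BJ)/def2-SVP in the gas phase was 6.3 kcal/mol too low.

We can now go through the kinds of energy. Going from electronic energy to electronic energy with zero-point energy at B3LYP-D3(BJ)/def2-SVP in the gas phase lowers the barrier, counted from the reactant at its lowest located minimum, by 1.5 kcal/mol.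

The enthalpy of activation is the enthalpy of the saddle point minus that of the reactant, with zero-point and thermal vibrational energy counted in. Going from electronic energy to enthalpy at B3LYP-D3(BJ)/def2-SVP in the gas phase lowers the barrier, counted from the reactant at its lowest located minimum, by 1.9 kcal/mol.

Free energy brings us to a barrier in free energy (harmonic, 1 M) above the reactant at its lowest located minimum at ωB97M-V/def2-TZVP//B3LYP-D3(BJ)/def2-SVP in the gas phase that comes to 33.5 kcal/mol. The treatment of low modes comes next: going from electronic energy to free energy (low modes after Grimme, 1 M) at B3LYP-D3(BJ)/def2-SVP in the gas phase moves the barrier, counted from the reactant at its lowest located minimum, by 0.8 kcal/mol, which counts as about the same.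

Now we keep the structures and change the method. Keeping the structures of the saddle point and of the minima on both sides as B3LYP-D3(BJ)/def2-SVP gave them, the barrier in electronic energy above the reactant at its lowest located minimum in the gas phase is 27.7 kcal/mol at B3LYP-D3(BJ)/def2-SVP, 26.8 kcal/mol at B3LYP-D3(BJ)/6-31G(d), 26.7 kcal/mol at B3LYP-D3(BJ)/def2-TZVP, 32.8 kcal/mol at ωB97X-D/6-311+G(d,p) and 33.3 kcal/mol at ωB97M-V/def2-TZVP.

Where does the step lead? The path ends with a reaction energy in electronic energy between the minima at the two ends of the path at ωB97M-V/def2-TZVP//B3LYP-D3(BJ)/def2-SVP in the gas phase that comes to -12.3 kcal/mol. The separate molecules show a reaction energy in electronic energy between the separate, relaxed molecules of the two sides at ωB97M-V/def2-TZVP//B3LYP-D3(BJ)/def2-SVP in the gas phase that comes to -13.4 kcal/mol. The blind forecast of -17.0 kcal/mol for the reaction energy in electronic energy between the separate, relaxed molecules of the two sides at ωB97M-V/def2-TZVP//B3LYP-D3(BJ)/def2-SVP in the gas phase was 3.6 kcal/mol too low.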